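The ring of atoms in which the bonds change is to be found in this reaction: `C/[C:6](C[NH:3][CH:5]=O)=[CH:4]\O>>C[C@:6]1([C@@H:4](O)[CH:5]=O)C[NH:3]1`.

What changes in this step is this: a carbon-carbon bond forms, a carbon-nitrogen bond forms, a carbon-nitrogen bond breaks and a carbon-carbon double bond becomes a single bond; the class of this step holds steps that start from one molecule, taken from two public data sets and computed anew, that share one pattern of such changes with it. In the steps of one class the same bonds change and the same ones share an atom; the members have at most 10 non-hydrogen atoms.

What is the starting molecule? It is an open chain that carries a formamide group and an enol. N3 bears a hydrogen and is joined to C5, the formyl carbon, which carries a hydrogen and a doubly bonded oxygen. A methylene carbon links N3 to C6. C6 bears a methyl group and is double-bonded to C4, and C4 carries a hydroxyl group and a hydrogen.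

Which atoms make up the ring at the saddle point? The reacting atoms are N3, C5, C4 and C6, a ring of four atoms.

What changes along that ring? N3-C5 breaks, and C5-C4 forms. N3-C6 forms, and C6-C4 drops to a single bond.

What is new in the product? It has a three-membered ring of N3, C6 and the methylene carbon, and C6 also bears the methyl group and C4. C4 now bears the hydroxyl group, a hydrogen and C5, which has become an aldehyde carbon. C4 and C6 are stereocentres, each with its configuration as drawn.

B3LYP-D3(BJ)/def2-SVP, gas phase, for energies, geometries and harmonic frequencies alike; in this class one molecule passes through the saddle point, and both barriers count from the minimum at the reactant end of the path. The zero-point energy is the vibrational energy left at absolute zero; the saddle point's share less the starting point's is added to the electronic barrier. This step's barrier: 73.9 kcal/mol in electronic energy, 72.4 kcal/mol with zero-point energy; the correction is -1.5 kcal/mol. -2.0 kcal/mol is the median correction over 180 of the class's steps, and -3.8 kcal/mol to -1.2 kcal/mol holds four in five of them; the step told here lies inside that range. On a further step of the class take 2.0 kcal/mol off the electronic barrier and keep a margin of 1.8 kcal/mol: that held in at least four of five counted steps. Here: 71.9 kcal/mol with the median correction, 72.4 kcal/mol by the calculation: 0.5 kcal/mol apart, inside the margin.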